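How far does the barrier of this step differ from one level of theory to another?

Let us begin with the bonds that have to be made and broken, as the drawing gives them: `COC(OC)[C:7]#[N+:6][N-:8]/[C:3](C)=[N:2]/C1CC1>>COC(OC)[c:7]1[n:6][n:8][c:3](C)[n:2]1C1CC1`. C7-N2 forms, and that closes a five-membered ring of C7, N6, N8, C3 and N2. No bond breaks outright. C3-N2 drops to a single bond and N8-C3 rises to a double bond, while C7-N6, drawn triple on the left, ends up inside the new ring. The dimethoxymethyl group stands on C7, the methyl group on C3 and the cyclopropyl group on N2. On the left N6 carries a formal plus charge and N8 a formal minus charge; the product as drawn has neither.

The step drawn here, read from left to right, is a ring closure of an N-imidoyl nitrile imine to a 4H-1,2,4-triazole.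

The saddle point and the minima on both sides were optimised at B3LYP-D3(BJ)/def2-SVP, and every other level is a single point on those geometries. That leaves two questions for you. How high is the barrier at each level? And how far does each value lie from the one at the geometry's own level?

Here the level is B3LYP-D3(BJ)/def2-SVP in the gas phase, energies are told in electronic energy and a barrier is measured from the reactant at its lowest located minimum, save where something else is named. The geometry's own level gives the step a barrier that comes to 5.9 kcal/mol in electronic energy above the reactant at its lowest located minimum at B3LYP-D3(BJ)/def2-SVP in the gas phase. The first single point brings a barrier that comes to 7.0 kcal/mol in electronic energy above the reactant at its lowest located minimum at B3LYP/6-31G(d)//B3LYP-D3(BJ)/def2-SVP in the gas phase. Next comes a barrier that comes to 6.1 kcal/mol in electronic energy above the reactant at its lowest located minimum at M06-2X/6-31G(d)//B3LYP-D3(BJ)/def2-SVP in the gas phase. The same saddle point then shows a barrier that comes to 6.2 kcal/mol in electronic energy above the reactant at its lowest located minimum at M06-2X/6-311+G(d,p)//B3LYP-D3(BJ)/def2-SVP in the gas phase. The last single point yields a barrier that comes to 5.8 kcal/mol in electronic energy above the reactant at its lowest located minimum at ωB97X-D/def2-SVP//B3LYP-D3(BJ)/def2-SVP in the gas phase.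

Now look at the other end of the path, where the ring stands complete. The geometry's own level gives a -58.4 kcal/mol reaction energy in electronic energy between the reactant and the product, each at its lowest located minimum at B3LYP-D3(BJ)/def2-SVP in the gas phase. The first single point brings a -56.9 kcal/mol reaction energy in electronic energy between the reactant and the product, each at its lowest located minimum at B3LYP/6-31G(d)//B3LYP-D3(BJ)/def2-SVP in the gas phase. Next comes a -66.4 kcal/mol reaction energy in electronic energy between the reactant and the product, each at its lowest located minimum at M06-2X/6-31G(d)//B3LYP-D3(BJ)/def2-SVP in the gas phase. The calculation then arrives at a -64.6 kcal/mol reaction energy in electronic energy between the reactant and the product, each at its lowest located minimum at M06-2X/6-311+G(d,p)//B3LYP-D3(BJ)/def2-SVP in the gas phase. The last entry is a -66.7 kcal/mol reaction energy in electronic energy between the reactant and the product, each at its lowest located minimum at ωB97X-D/def2-SVP//B3LYP-D3(BJ)/def2-SVP in the gas phase.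

Now set the barriers beside the one at the geometry's own level, in the same order. To begin with, in electronic energy in the gas phase, the change from B3LYP-D3(BJ)/def2-SVP to B3LYP/6-31G(d)//B3LYP-D3(BJ)/def2-SVP raises the barrier, counted from the reactant at its lowest located minimum, by 1.1 kcal/mol. Next, in electronic energy in the gas phase, the change from B3LYP-D3(BJ)/def2-SVP to M06-2X/6-31G(d)//B3LYP-D3(BJ)/def2-SVP moves the barrier, counted from the reactant at its lowest located minimum, by 0.2 kcal/mol: the two values count as about the same. For the third single point, in electronic energy in the gas phase, the change from B3LYP-D3(BJ)/def2-SVP to M06-2X/6-311+G(d,p)//B3LYP-D3(BJ)/def2-SVP moves the barrier, counted from the reactant at its lowest located minimum, by 0.3 kcal/mol: the two values count as about the same. Finally, in electronic energy in the gas phase, the change from B3LYP-D3(BJ)/def2-SVP to ωB97X-D/def2-SVP//B3LYP-D3(BJ)/def2-SVP moves the barrier, counted from the reactant at its lowest located minimum, by 0.1 kcal/mol: the two values count as about the same.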